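Look at the reactant, `[H]/[N:7]=[C:9](/NO)[CH:2](C)[CH2:8][NH2:1]`, and see what sits around the reacting atoms. C9 is the carbon of a carbon-nitrogen double bond to N7, and it also carries a hydroxyamino group. Next to it stands C2, which bears a methyl group and the methylene carbon C8. C8 in turn carries the amino nitrogen N1, and H1 is one of the hydrogens on N1. Count round from H1 through N1, C8, C2 and C9 to N7 and you have six atoms, so the reacting atoms can close a ring of six.

What has to happen? N1-H1 breaks. N7-H1 forms. C2-C8 breaks, and the molecule parts into two products, `C/[CH:2]=[C:9](\[NH2:7])NO` and `[CH2:8]=[NH:1]`. In the drawn structures C8-N1 rises to a double bond, C2-C9 rises to a double bond, and C9-N7 drops to a single bond.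

What would you guess from the structures alone? A forecaster who saw no number expected the nitrogen groups on C9 to stabilize the new double bond and thereby to bring the barrier down. The forecaster reasoned that the methyl group on C2 would add a further stabilization. It also expected a price for breaking a carbon-carbon single bond. On the sequence, the forecaster thought that moving a hydrogen between two nitrogens would be the easier motion, so that N7-H1 should change before C2-C8. The forecaster judged bond making and bond breaking to be balanced, and it therefore expected a central transition state. It expected a path in one stage.

Now walk the path. Two conventions come before anything else. On the energies: what follows is electronic energy at B3LYP-D3(BJ)/def2-SVP in the gas phase wherever nothing else is named, with each barrier counted from the minimum at the reactant end of the path. On the bonds: bond orders are Wiberg bond orders in the IAO basis and charges are IAO charges.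

Where do the atoms stand near the reactant end? Watch the three bonds of the ring that are made or broken: at 2% of the stretch of the path in which the bonds change the electronic energy at B3LYP-D3(BJ)/def2-SVP in the gas phase is 12.8 kcal/mol above the minimum at the reactant end of the path, with N7-H1 at 2.09 Å (bond order 0.03), N1-H1 at 1.02 Å (0.89), C2-C8 at 1.70 Å (0.87).

Keep your eye on H1 between its two nitrogens and on the gap between C2 and C8. How high is the top of the path? The calculation gives a barrier of 44.9 kcal/mol in electronic energy above the minimum at the reactant end of the path at B3LYP-D3(BJ)/def2-SVP in the gas phase. On the same geometries the calculation gives a barrier of 51.9 kcal/mol in electronic energy above the minimum at the reactant end of the path at ωB97M-V/def2-TZVP//B3LYP-D3(BJ)/def2-SVP in the gas phase. On the height: the blind forecast of 36.0 kcal/mol for the barrier in electronic energy above the minimum at the reactant end of the path at B3LYP-D3(BJ)/def2-SVP in the gas phase came out 8.9 kcal/mol too low.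

Where along the stretch is that top? On the position: the blind forecast that the transition state would be central holds: judged by how far the bond changes have come, the transition state is central.

Do the hydrogen transfer and the carbon-carbon cleavage come one after the other? On the sequence: the forecast that N7-H1 would change before C2-C8 along the path stays open: the calculation does not settle it.

Is there any pause on the way? On the shape of the path: the forecast that the path would run in one stage holds: the path runs in one stage.

Finally go to the product end and look at the same three bonds, with the two fragments now drawing apart: at 98% of the stretch of the path in which the bonds change the electronic energy at B3LYP-D3(BJ)/def2-SVP in the gas phase is 31.3 kcal/mol above the minimum at the reactant end of the path, with N7-H1 at 1.04 Å (bond order 0.82), N1-H1 at 1.91 Å (0.08), C2-C8 at 2.65 Å (0.07).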